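`Cl[C:4]#[N+:5][O-:9].O=C1C=CC(=O)[CH:2]=[C:8]1Cl`

Look at the bonds before anything else. C4-C8 forms and O9-C2 forms, and with them `Cl[C:4]#[N+:5][O-:9]` and `O=C1C=CC(=O)[CH:2]=[C:8]1Cl` become `O=C1C=CC(=O)[C@H:2]2[O:9][N:5]=[C:4](Cl)[C@@:8]12Cl`. Follow the drawing further: C4-N5 drops to a double bond and C8-C2 drops to a single bond. At the transition state the reacting atoms C4, N5, O9, C2 and C8 make a ring of five atoms.

Now you ask: how high is the barrier? You can only answer once you have said what is being counted. Here is the convention: unless something else is named, an energy here is an electronic energy at ωB97M-V/def2-TZVP on geometries from B3LYP-D3(BJ)/def2-SVP in the gas phase, and a barrier is counted from the separated molecules. For this saddle point the calculation finds a barrier of 8.9 kcal/mol in electronic energy above the separated molecules at ωB97M-V/def2-TZVP//B3LYP-D3(BJ)/def2-SVP in the gas phase.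

Is that the only honest number? There are others, and you reach them one kind of energy at a time. Zero-point energy is the vibrational energy that a molecule keeps even in its lowest vibrational state. With it included you have a barrier of 9.5 kcal/mol in electronic energy with zero-point energy above the separated molecules at ωB97M-V/def2-TZVP//B3LYP-D3(BJ)/def2-SVP in the gas phase. The next kind is enthalpy, where the computed value is a barrier of 8.6 kcal/mol in enthalpy above the separated molecules at ωB97M-V/def2-TZVP//B3LYP-D3(BJ)/def2-SVP in the gas phase. Then comes the free energy, and here you meet a barrier of 23.5 kcal/mol in free energy (harmonic, 1 atm) above the separated molecules at ωB97M-V/def2-TZVP//B3LYP-D3(BJ)/def2-SVP in the gas phase. How does that step look at the geometry's own level? There, going from electronic energy to free energy (harmonic, 1 atm) at B3LYP-D3(BJ)/def2-SVP in the gas phase raises the barrier, counted from the separated molecules, by 14.6 kcal/mol. Treat the low modes differently and you obtain a barrier of 22.6 kcal/mol in free energy (low modes after Grimme, 1 atm) above the separated molecules at ωB97M-V/def2-TZVP//B3LYP-D3(BJ)/def2-SVP in the gas phase. Change the standard state as well and the figure is a barrier of 20.7 kcal/mol in free energy (low modes after Grimme, 1 M) above the separated molecules at ωB97M-V/def2-TZVP//B3LYP-D3(BJ)/def2-SVP in the gas phase.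

What happens when you keep the geometries and change the level? Side by side, on the geometries optimised at B3LYP-D3(BJ)/def2-SVP, the saddle point's and those of the minima on both sides, the barrier in electronic energy above the separated molecules in the gas phase comes to 4.1 kcal/mol at B3LYP-D3(BJ)/def2-SVP, 2.3 kcal/mol at B3LYP-D3(BJ)/6-31G(d), 7.2 kcal/mol at B3LYP-D3(BJ)/def2-TZVP and 8.9 kcal/mol at ωB97M-V/def2-TZVP. Against the geometry's own level, going from B3LYP-D3(BJ)/def2-SVP to B3LYP-D3(BJ)/6-31G(d)//B3LYP-D3(BJ)/def2-SVP, in electronic energy in the gas phase, lowers the barrier, counted from the separated molecules, by 1.8 kcal/mol. With the other basis, going from B3LYP-D3(BJ)/def2-SVP to B3LYP-D3(BJ)/def2-TZVP//B3LYP-D3(BJ)/def2-SVP, in electronic energy in the gas phase, raises the barrier, counted from the separated molecules, by 3.1 kcal/mol.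

And the medium? Take acetonitrile to begin with: going from the gas phase to a conductor-like polarizable continuum model of acetonitrile at B3LYP-D3(BJ)/def2-SVP, in electronic energy, raises the barrier, counted from the separated molecules, by 1.5 kcal/mol. In the second model of it, going from the gas phase to the SMD (solvation model based on density) continuum model of acetonitrile at B3LYP-D3(BJ)/def2-SVP, in electronic energy, raises the barrier, counted from the separated molecules, by 1.1 kcal/mol. Turn to toluene: going from the gas phase to a conductor-like polarizable continuum model of toluene at B3LYP-D3(BJ)/def2-SVP, in electronic energy, moves the barrier, counted from the separated molecules, by 0.8 kcal/mol, which counts as about the same. In its second model, going from the gas phase to the SMD (solvation model based on density) continuum model of toluene at B3LYP-D3(BJ)/def2-SVP, in electronic energy, raises the barrier, counted from the separated molecules, by 1.3 kcal/mol.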